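`COc1cccc([C:4]2=[C:6](C)[CH2:9][S@@:1](=O)[O:8][CH2:3]2)c1`

C4 carries a phenyl ring with a methoxy group in the meta position, C6 carries a methyl group, and C3 and C9 are both methylene carbons, as the labelled reaction shows: `COc1cccc([C:4]2=[C:6](C)[CH2:9][S@@:1](=O)[O:8][CH2:3]2)c1>>COc1cccc([C:4]([C:6](C)=[CH2:9])=[CH2:3])c1.O=[S:1]=[O:8]`

The step drawn here, read from left to right, is a retro-hetero-Diels-Alder loss of sulfur dioxide from a sultine to a diene.

What stands on the left side? One molecule, the sultine `COc1cccc([C:4]2=[C:6](C)[CH2:9][S@@:1](=O)[O:8][CH2:3]2)c1`. It is a six-membered ring of S1, O8, C3, C4, C6 and C9, with a double bond between C4 and C6 and a second oxygen doubly bonded to S1 outside the ring.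

What stands on the right side? Two molecules. One is the diene `[CH2:9]=[C:6](C)[C:4](=[CH2:3])c1cccc(OC)c1`, a chain of C3, C4, C6 and C9 with methylene ends at C3 and C9. The other is sulfur dioxide `O=[S:1]=[O:8]`, which holds S1, O8 and the oxygen outside the ring.

Which bonds are gone? Two bonds break: C9-S1 and C3-O8. Both belong to the ring, which opens at these two places and parts the sulfur unit from the four carbons.

Which bonds are new? No bond joins two atoms that were apart in the sultine. The new double bonds lie between atoms already joined. C9-C6 rises to a double bond. C4-C3 rises to a double bond. O8-S1 rises to a double bond. C6-C4 drops to a single bond.

What becomes of S1? It is a stereocentre in the sultine as drawn. In sulfur dioxide it bears two like oxygens, and the stereocentre is gone.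

A single level serves throughout, B3LYP-D3(BJ)/def2-SVP in the gas phase, for geometries and harmonic frequencies too; for both reaction energies the reactant side's energy is taken off the product side's: a difference between the separate, relaxed molecules of the two sides; the class is one in which one molecule becomes two; 298.15 K, every species an ideal gas at 1 atm. This step's reaction energy is 17.3 kcal/mol in electronic energy and 2.3 kcal/mol in free energy: a correction of -15.0 kcal/mol. -12.6 kcal/mol is the entropy term by itself: splitting one molecule into two trades vibration for translation and rotation; zero-point energy and thermal enthalpy make up the other -2.4 kcal/mol of the correction. Whatever the class, over 8,144 computed steps in which one molecule becomes two, the largest with 24 non-hydrogen atoms, -15.1 kcal/mol is the median correction, and from -17.1 kcal/mol to -13.3 kcal/mol lie four in five; a step of an unknown class can go by this: take 15.1 kcal/mol off its electronic reaction energy, give or take 2.0 kcal/mol. That margin comes from the steps counted, most of which lose a small molecule, and does not hold for every class: many steps that split a molecule take off about 18 kcal/mol. Counting this class alone, 326 steps give a median correction of -16.3 kcal/mol, four in five between -17.0 kcal/mol and -15.7 kcal/mol; this step's own correction lies over that range. With the class known, take 16.3 kcal/mol off a further step's electronic reaction energy to get the one in free energy, with a margin of 0.7 kcal/mol, as far as that range reaches from the median; it is the correction's spread that the margin measures: how accurate the reaction energy is at this level is another matter. For this step the count of molecules alone leads to 2.2 kcal/mol, the calculation to 2.3 kcal/mol: a gap of 0.1 kcal/mol, inside the count's margin of 2.0 kcal/mol. The class's rule on this step: 17.3 kcal/mol less 16.3 kcal/mol gives 1.0 kcal/mol, 1.3 kcal/mol from the computed 2.3 kcal/mol, outside the class's margin of 0.7 kcal/mol; on this step the rule by the count of molecules is the closer of the two. Oxidised sulfur needs a larger basis than def2-SVP. With the geometries unchanged, a better level, ωB97M-V/def2-TZVP, gives this step an electronic reaction energy of +10.8 kcal/mol. In free energy that makes -4.2 kcal/mol, which is downhill, not uphill.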